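What happens to this compound when the allyl group moves from oxygen to sulfur, and how far can the structures alone take us?

Let us start with what the forecaster could see and what it could not. The forecaster could see the structures and the bonds that change, but it could see no number of the calculation. So begin where it began, with the step as drawn: `O=[N+]([O-])c1ccc(S[C:8]([O:6][CH2:1][CH:5]=[CH2:2])=[S:9])cc1>>O=[N+]([O-])c1ccc(S[C:8](=[O:6])[S:9][CH2:2][CH:5]=[CH2:1])cc1`.

As drawn, from left to right, this step is a concerted [3,3] rearrangement of an O-allylic thiono compound to the S-allylic thiolo compound.

Now read the drawing slowly. In the reactant, C8 carries a double bond to S9, a single bond to O6 and a single bond to the sulfur of the nitrophenyl group. O6 holds the allyl chain through C1, and the chain continues through C5 to C2, with the double bond between C5 and C2. In the product, C8 is double-bonded to O6, S9 is bonded to C2, and the double bond of the chain lies between C1 and C5. So O6-C1 breaks and S9-C2 forms. C8-O6 rises to a double bond and S9-C8 drops to a single bond, while C1-C5 rises to a double bond and C5-C2 drops to a single bond. The atoms O6, C1, C5, C2, S9 and C8 make up the ring of six in which all this happens. This path is the boat: at the saddle point those six atoms lie roughly as in the boat form of cyclohexane, not as in its chair form.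

What could one reason from that? The forecaster reasoned that the trade is strongly favourable, with a carbon-oxygen double bond replacing a much weaker carbon-sulfur double bond. It expected such a step to have an early transition state, with the breaking bond only moderately stretched and the forming bond still long. The forecaster thought that large, polarizable sulfur could begin bonding to C2 at a considerable distance. The forecaster argued that the nitrophenyl group should make C8 more electrophilic and should lower the barrier a little. The boat should work the other way through its eclipsing. The forecaster concluded with a value for the barrier and a length for each of O6-C1 and S9-C2, and it expected an early transition state.

Now for the calculation, and the energy comes next. Energies are given in electronic energy at ωB97M-V/def2-TZVP//B3LYP-D3(BJ)/def2-SVP in the gas phase, unless something else is named, and a barrier is counted from the minimum at the reactant end of the path. The step comes with a barrier of 29.8 kcal/mol in electronic energy above the minimum at the reactant end of the path at ωB97M-V/def2-TZVP//B3LYP-D3(BJ)/def2-SVP in the gas phase. The blind forecast of 30.0 kcal/mol for the barrier in electronic energy above the minimum at the reactant end of the path at ωB97M-V/def2-TZVP//B3LYP-D3(BJ)/def2-SVP in the gas phase lies 0.2 kcal/mol over the calculated value and counts as a hit. The step as a whole has a reaction energy in electronic energy between the minima at the two ends of the path at ωB97M-V/def2-TZVP//B3LYP-D3(BJ)/def2-SVP in the gas phase that comes to -14.5 kcal/mol.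

Then the two bonds, one at a time. The breaking bond starts as O6-C1 at 1.45 Å at the reactant end of the path. The optimised structure has O6-C1 at 1.91 Å at the transition state. The forecast of 2.00 Å for O6-C1 is 0.09 Å longer than the calculated value and counts as a hit. The new bond ends as S9-C2 at 1.85 Å at the product end of the path. Its partner distance in the optimised structure is S9-C2 at 2.61 Å at the transition state. The forecast of 2.55 Å for S9-C2 is 0.06 Å shorter than the calculated value and counts as a hit.

Lengths alone leave open how far the electrons have moved, so we need one convention: by bond order is meant the Wiberg bond order in the IAO basis, by charge the IAO charge, at B3LYP-D3(BJ)/def2-SVP. The ring shows O6-C1 with a bond order of 0.42 at the transition state and S9-C2 with a bond order of 0.28. Around C8 there is C8-O6 with a bond order of 1.46 beside S9-C8 with a bond order of 1.41. Along the allyl chain there is C1-C5 with a bond order of 1.35 beside C5-C2 with a bond order of 1.57. For the oxygen, the charges set -0.29 e on O6 at the reactant end of the path beside -0.37 e on O6 at the transition state.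

What about the course of the path? The path runs in one stage, and along the path S9-C2 lags behind O6-C1. O6-C1 has covered 53% of the way to its product bond order at the transition state, while S9-C2 has covered 29% of the way to its product bond order. The two forming and breaking bonds have made 41% of their change in bond order on average. The two bonds share a synchronicity of 0.71 at the transition state. As to the position of the saddle point on the path, the blind forecast that the transition state would be early does not hold: this is a central transition state.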